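Start with the drawing: `N#CC/[CH:9]=[S+:2]/[O-:8].C[C:6]#[C:1]c1ccoc1>>C[C:6]1=[C:1](c2ccoc2)[C@@H:9](CC#N)[S:2][O:8]1`. On the left, C9 carries one hydrogen and the cyanomethyl group, and a double bond joins it to S2, which holds a formal positive charge and bears O8 with a formal negative charge. In the other molecule the triple bond links C1, which carries the furyl ring, to C6, which carries the methyl group. C9-C1 forms and O8-C6 forms. C9-S2 drops to a single bond. The product ring is five-membered, running through C9, S2, O8, C6 and C1, and its one double bond joins the furyl-bearing and methyl-bearing carbons. C9 becomes a stereocenter.

The step drawn here, read from left to right, is a 1,3-dipolar cycloaddition of a sulfine (a thiocarbonyl oxide) to an alkyne.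

What would one expect from these structures alone? The forecaster reasoned that alkynes were poorer partners than alkenes because their pi orbitals lay lower and their linear geometry had to bend. The barrier should then sit above the values for activated alkenes. The forecaster judged the sulfine a moderately reactive dipole. It reasoned that the product would offer no extra driving force beyond the two new sigma bonds. The weak sulfur-oxygen single bond in the ring should temper the energy released.

Time for energies. Barriers are counted from the separated molecules; unless something else is named they are given in electronic energy, in the gas phase, at ωB97M-V/def2-TZVP//B3LYP-D3(BJ)/def2-SVP. For this step the calculation has a barrier of 19.5 kcal/mol in electronic energy above the separated molecules at ωB97M-V/def2-TZVP//B3LYP-D3(BJ)/def2-SVP in the gas phase. On the height of this climb, the blind forecast of 22.0 kcal/mol for the barrier in electronic energy above the separated molecules at ωB97M-V/def2-TZVP//B3LYP-D3(BJ)/def2-SVP in the gas phase came out 2.5 kcal/mol too high.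

Now up the ladder of energy kinds. Zero-point energy is the vibrational energy that a molecule keeps even in its lowest state. With that term included, the step has a barrier of 20.4 kcal/mol in electronic energy with zero-point energy above the separated molecules at ωB97M-V/def2-TZVP//B3LYP-D3(BJ)/def2-SVP in the gas phase. Enthalpy comes next, with a barrier of 19.9 kcal/mol in enthalpy above the separated molecules at ωB97M-V/def2-TZVP//B3LYP-D3(BJ)/def2-SVP in the gas phase. Harmonic free energy brings a barrier of 34.2 kcal/mol in free energy (harmonic, 1 atm) above the separated molecules at ωB97M-V/def2-TZVP//B3LYP-D3(BJ)/def2-SVP in the gas phase. Going from electronic energy to free energy (harmonic, 1 atm) at B3LYP-D3(BJ)/def2-SVP in the gas phase raises the barrier, counted from the separated molecules, by 14.6 kcal/mol. Treating the low modes after Grimme gives a barrier of 34.7 kcal/mol in free energy (low modes after Grimme, 1 atm) above the separated molecules at ωB97M-V/def2-TZVP//B3LYP-D3(BJ)/def2-SVP in the gas phase. Moving the harmonic treatment to the molar standard state gives a barrier of 32.3 kcal/mol in free energy (harmonic, 1 M) above the separated molecules at ωB97M-V/def2-TZVP//B3LYP-D3(BJ)/def2-SVP in the gas phase. The Grimme treatment on that same standard state gives a barrier of 32.8 kcal/mol in free energy (low modes after Grimme, 1 M) above the separated molecules at ωB97M-V/def2-TZVP//B3LYP-D3(BJ)/def2-SVP in the gas phase.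

All of that counts from the separated molecules. The two partners also form a complex, and from that minimum the calculation has a barrier of 27.0 kcal/mol in electronic energy above the complex of the two partners at ωB97M-V/def2-TZVP//B3LYP-D3(BJ)/def2-SVP in the gas phase. The Grimme treatment from the same start gives a barrier of 28.4 kcal/mol in free energy (low modes after Grimme, 1 atm) above the complex of the two partners at ωB97M-V/def2-TZVP//B3LYP-D3(BJ)/def2-SVP in the gas phase. Counted from the complex of the two partners the barrier in electronic energy at B3LYP-D3(BJ)/def2-SVP in the gas phase is 10.8 kcal/mol higher than counted from the separated molecules. Keep basis-set superposition in mind: with a double-zeta basis, partners that sit close use each other's basis functions, so the complex and the saddle point both come out a few kcal/mol too low relative to the separated molecules.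

Now where the step leads. The path has a reaction energy of -48.2 kcal/mol in electronic energy between the minima at the two ends of the path at ωB97M-V/def2-TZVP//B3LYP-D3(BJ)/def2-SVP in the gas phase. The same path has a reaction energy of -56.2 kcal/mol in electronic energy between the minima at the two ends of the path at B3LYP-D3(BJ)/def2-SVP in the gas phase. The two sides have a reaction energy of -55.7 kcal/mol in electronic energy between the separate, relaxed molecules of the two sides at ωB97M-V/def2-TZVP//B3LYP-D3(BJ)/def2-SVP in the gas phase. The blind forecast of -31.0 kcal/mol for the reaction energy in electronic energy between the separate, relaxed molecules of the two sides at ωB97M-V/def2-TZVP//B3LYP-D3(BJ)/def2-SVP in the gas phase came out 24.7 kcal/mol too high.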